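`CC[C:2]#[N+:3][O-:8].CC(C)N(C)[C:5]#[N:4]`

Student: How high is the barrier of this step, and how far does the number differ from one level of theory to another?

Tutor: Let us take the bonds first. C2-N4 and O8-C5 are the two bonds to make, and no atom leaves either molecule. Here is the reaction as drawn: `CC[C:2]#[N+:3][O-:8].CC(C)N(C)[C:5]#[N:4]>>CC[c:2]1[n:3][o:8][c:5](N(C)C(C)C)[n:4]1`. As drawn, from left to right, this step is a 1,3-dipolar cycloaddition of a nitrile oxide to a cyano group.

Now read the structures. In the first molecule C2 carries the ethyl group, N3 the positive charge and O8 the negative one. In the second, C5 carries a nitrogen with a methyl and an isopropyl group, and N4 is the end of the cyano group. On the left, C2-N3 and N4-C5 are triple bonds; on the right, both are bonds of the product's ring, in which C2, N3, O8, C5 and N4 all stand. At the saddle point the reacting atoms form a ring of five atoms.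

That saddle point and the minima on both sides were optimised at B3LYP-D3(BJ)/def2-SVP, and each other level is a single point on those geometries. So two questions are open. How high is the barrier at each level? And how far does each level stand from the geometry's own?

For the energies, the level is B3LYP-D3(BJ)/def2-SVP in the gas phase, the energies are given in electronic energy and a barrier is counted from the separated molecules, unless something else is named. The optimisation's own level yields a barrier of 7.3 kcal/mol at B3LYP-D3(BJ)/def2-SVP in the gas phase, in electronic energy, above the separated molecules. The first single point comes to a barrier of 12.8 kcal/mol at B3LYP/def2-SVP//B3LYP-D3(BJ)/def2-SVP in the gas phase, in electronic energy, above the separated molecules. The second gives a barrier of 12.6 kcal/mol at M06-2X/6-311+G(d,p)//B3LYP-D3(BJ)/def2-SVP in the gas phase, in electronic energy, above the separated molecules. The third arrives at a barrier of 14.4 kcal/mol at ωB97X-D/def2-TZVP//B3LYP-D3(BJ)/def2-SVP in the gas phase, in electronic energy, above the separated molecules.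

What about the step as a whole, from the separate molecules to the ring product? The optimisation's own level yields a -64.0 kcal/mol reaction energy at B3LYP-D3(BJ)/def2-SVP in the gas phase, in electronic energy, between the separate, relaxed molecules of the two sides. The first single point comes to a -59.2 kcal/mol reaction energy at B3LYP/def2-SVP//B3LYP-D3(BJ)/def2-SVP in the gas phase, in electronic energy, between the separate, relaxed molecules of the two sides. The second gives a -64.1 kcal/mol reaction energy at M06-2X/6-311+G(d,p)//B3LYP-D3(BJ)/def2-SVP in the gas phase, in electronic energy, between the separate, relaxed molecules of the two sides. The third arrives at a -64.2 kcal/mol reaction energy at ωB97X-D/def2-TZVP//B3LYP-D3(BJ)/def2-SVP in the gas phase, in electronic energy, between the separate, relaxed molecules of the two sides.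

That leaves the second question, and we keep the same order. Begin with the two levels that share a basis set: at B3LYP-D3(BJ)/def2-SVP, in electronic energy, the D3(BJ) dispersion term lowers the barrier, counted from the separated molecules, by 5.5 kcal/mol. Now the second single point: with B3LYP-D3(BJ)/def2-SVP as the reference, M06-2X/6-311+G(d,p)//B3LYP-D3(BJ)/def2-SVP gives a barrier, counted from the separated molecules, that is 5.3 kcal/mol higher, in electronic energy in the gas phase. And for the third, with B3LYP-D3(BJ)/def2-SVP as the reference, ωB97X-D/def2-TZVP//B3LYP-D3(BJ)/def2-SVP gives a barrier, counted from the separated molecules, that is 7.1 kcal/mol higher, in electronic energy in the gas phase.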